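`Fc1ccc([C:7]#[N+:3][O-:5])cc1.CS[C:2]#[CH:1]`

We begin with the ring of five atoms in which the bonds change: C7, N3 and O5 come from `Fc1ccc([C:7]#[N+:3][O-:5])cc1`, and C2 and C1 come from `CS[C:2]#[CH:1]`. The step as we draw it for the methylthio member is `Fc1ccc([C:7]#[N+:3][O-:5])cc1.CS[C:2]#[CH:1]>>CS[c:2]1[c:7](-c2ccc(F)cc2)[n:3][o:5][cH:1]1`. Two bonds form, C7-C2 and O5-C1, and the five atoms close into the new ring. C7 carries the fluorinated phenyl ring throughout, and C1 keeps its hydrogen.

Now the one change we make. In `[CH:1]#[C:2]SC` a methylthio group stands on C2, and in `[CH:1]#[C:2]C` a methyl group stands on that same carbon. Everything else on the board stays as it is, `[O-:5][N+:3]#[C:7]c1ccc(F)cc1` included. The changed group sits directly on a reacting atom: C2 is one end of the forming bond C7-C2, and C1, the carbon that bonds to O5, is its neighbour.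

So we have some questions to put. What happens to the barrier when we swap the group? At each transition state, how far has the bond on the substituted carbon come, and how far the bond on the other carbon? What charge sits on C2? Where does each reaction end?

Let us fix our convention: unless the sentence names something else, read every energy as electronic energy at ωB97M-V/def2-TZVP on geometries from B3LYP-D3(BJ)/def2-SVP in the gas phase and every barrier as measured from the separated molecules. With that in place we can take the barrier. Going from the methyl member to the methylthio member lowers the barrier in electronic energy above the separated molecules at ωB97M-V/def2-TZVP//B3LYP-D3(BJ)/def2-SVP in the gas phase by 3.3 kcal/mol, from 16.6 kcal/mol to 13.3 kcal/mol.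

Next come the two transition states, one member at a time. For what we say about bond changes and charges, bond orders are Wiberg bond orders in the IAO basis and charges are IAO charges, at B3LYP-D3(BJ)/def2-SVP. Our attention goes to C7-C2, the bond at the changed carbon, and to O5-C1 beside it. At the transition state of the methyl member, C7-C2 and O5-C1 are about equally far along. At the transition state of the methylthio member, O5-C1 and C7-C2 are about equally far along.

How evenly do the two forming bonds move? The methyl member shows a synchronicity of 0.95 at the transition state of the methyl member, and the methylthio member shows a synchronicity of 1.00 at the transition state of the methylthio member. And where on the path do we stand? The transition state is early in both members.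

Setting the two members side by side, the two members are about the same in the mean share of their change in bond order that the two forming bonds have made, the charge on C7, the charge on O5 and the charge on C1, all at the transition state. The atom left for us to read is C2, the carbon that holds the group we changed. The charge on C2 at the transition state of the methyl member, -0.06 e, is more positive than that at the transition state of the methylthio member, -0.24 e.

What about the end of the path, with the new ring made? The reaction energy in electronic energy between the separate, relaxed molecules of the two sides at ωB97M-V/def2-TZVP//B3LYP-D3(BJ)/def2-SVP in the gas phase for the methylthio member, -83.3 kcal/mol, is lower than that for the methyl member, -81.4 kcal/mol.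

A second pair of barriers goes on the board beside the pair we began with: the barrier in electronic energy above the separated molecules at B3LYP-D3(BJ)/def2-SVP in the gas phase for the methylthio member, 9.5 kcal/mol, is lower than that for the methyl member, 13.0 kcal/mol.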